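Let us take this one slowly, and begin with what you can read straight off the drawing. The reactant is `[H]/[N:4]=[C:9](/[CH:8]=[N:1]/O)[NH:7]C`. C9 is the hub: it carries the imine nitrogen N4, which bears one hydrogen, it carries the amino nitrogen N7, which bears a hydrogen and a methyl group, and it is joined to C8. C8 has one hydrogen and a double bond to N1, and N1 bears a hydroxyl group. That is an oxime end and an amidine end, joined through C9-C8.

Now look at the product, `C[NH:7][N:1](O)[CH:8]=[C:9]=[NH:4]`. Where has N7 gone? It sits on N1, still with its hydrogen and its methyl group. So N7-N1 forms and N7-C9 breaks: the methylamino group moves from carbon to nitrogen. The rest of the skeleton adjusts as drawn. C8-N1 drops to a single bond, and C9-C8 rises to a double bond, which leaves C9 with two double bonds, one on each side. Which atoms take part in the shift? N7, C9, C8 and N1, and at the transition state the reacting atoms form a ring of four atoms.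

That leaves you with things the drawing does not tell. How high is the climb? Where on the path does the transition state lie? And how do the two bonds to N7 stand at that moment?

Two conventions come in here, each said once. On the energies, barriers are counted from the minimum at the reactant end of the path; unless something else is named they are given in electronic energy, in the gas phase, at B3LYP-D3(BJ)/def2-SVP. On the bonding, charges are IAO charges and bond orders are Wiberg bond orders in the IAO basis.

Walk along the path from the reactant end and stop at the top, with your eye on N7 and its two partners. The calculation finds that at 43% of the stretch of the path in which the bonds change the electronic energy at B3LYP-D3(BJ)/def2-SVP in the gas phase is 86.5 kcal/mol above the minimum at the reactant end of the path, with N7-N1 at 1.72 Å (bond order 0.72), N7-C9 at 1.56 Å (0.80). Is that the saddle point itself? Yes: the transition state comes at 43% of the stretch of the path in which the bonds change. As for its character, judged by how far the bond changes have come, the transition state is central.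

How do the two bonds to N7 compare there? In the optimised saddle point, at the transition state, N7-C9 is less advanced than N7-N1. You can follow each bond separately along the path as well: N7-N1 reaches half of its change at 37% of the stretch of the path in which the bonds change, and N7-C9 reaches half of its change at 56% of that stretch. Does the path pause anywhere between these events? The computed answer is that along the path the bonds change in one stage.

Now the height. The path's own level gives a barrier in electronic energy above the minimum at the reactant end of the path at B3LYP-D3(BJ)/def2-SVP in the gas phase that comes to 86.5 kcal/mol. A single-point energy on the same geometries yields a barrier in electronic energy above the minimum at the reactant end of the path at ωB97M-V/def2-TZVP//B3LYP-D3(BJ)/def2-SVP in the gas phase that comes to 86.5 kcal/mol.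

What remains is the product end. Keep watching N7, and ask where it stands relative to C9 and to N1 once the bond changes are all but over, and what the energy is at that place. Close to the end of the stretch, at 99% of the stretch of the path in which the bonds change the electronic energy at B3LYP-D3(BJ)/def2-SVP in the gas phase is 60.6 kcal/mol above the minimum at the reactant end of the path, with N7-N1 at 1.43 Å (bond order 0.98), N7-C9 at 2.45 Å (0.04).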